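Let me start with what is drawn. One molecule is `C/[C:7](c1c(F)c(F)c(F)c(F)c1F)=[S+:5]\[O-:3]`. C7 carries a methyl group and a pentafluorophenyl ring. C7 is double-bonded to S5, and S5 is bonded to O3. S5 has the formal plus charge and O3 the formal minus charge. The other molecule is `FC(F)(F)[C:2]#[CH:6]`. C2 carries the trifluoromethyl group and C6 carries a hydrogen. C2 and C6 share a triple bond. I take C7 and O3 as the two ends that must reach the alkyne.

I see a fork, with two ways to line up the alkyne. The path named substituted carbon at carbon is `C/[C:7](c1c(F)c(F)c(F)c(F)c1F)=[S+:5]\[O-:3].FC(F)(F)[C:2]#[CH:6]>>C[C@@:7]1(c2c(F)c(F)c(F)c(F)c2F)[S:5][O:3][CH:6]=[C:2]1C(F)(F)F`. Here C7-C2 forms and O3-C6 forms. The path named substituted carbon at oxygen is `C/[C:7](c1c(F)c(F)c(F)c(F)c1F)=[S+:5]\[O-:3].FC(F)(F)[C:2]#[CH:6]>>C[C@@:7]1(c2c(F)c(F)c(F)c(F)c2F)[S:5][O:3][C:2](C(F)(F)F)=[CH:6]1`. Here C7-C6 forms and O3-C2 forms. On both paths C7-S5 drops to a single bond and C2-C6 drops to a double bond. Each product holds a five-membered ring of C7, S5, O3, C2 and C6. The difference is where C2 ends up: bonded to C7 in one ring, bonded to O3 in the other.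

Next comes the forecast made blind from these structures. The forecaster reasoned that joining C7 to C2 would force the methyl group, the pentafluorophenyl ring and the trifluoromethyl group into one corner of the ring. Joining C7 to C6 would place the trifluoromethyl group next to the small oxygen end. The forecaster reasoned, probably mistakenly, that C7 would be the nucleophilic end of the sulfine; that end is more likely O3. It reasoned that the accepting orbital of the electron-poor alkyne would be polarized toward C6. It reasoned that O3 would then pair well with C2. The forecaster expected that the substituted carbon at oxygen path would have the lower barrier. It expected a gap between the two transition states in that direction.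

The level is ωB97M-V/def2-TZVP//B3LYP-D3(BJ)/def2-SVP in the gas phase and the energies are given in electronic energy, unless something else is named; a barrier is counted from the separated molecules. The blind forecast that the substituted carbon at oxygen path would have the lower barrier does not hold: the barrier in electronic energy above the separated molecules at ωB97M-V/def2-TZVP//B3LYP-D3(BJ)/def2-SVP in the gas phase on the substituted carbon at carbon path, 20.2 kcal/mol, is lower than that on the substituted carbon at oxygen path, 22.0 kcal/mol. On the size of the gap, the blind forecast of 3.0 kcal/mol for the gap by which the substituted carbon at oxygen path would lie below the other, both barriers taken in electronic energy above the separated molecules at ωB97M-V/def2-TZVP//B3LYP-D3(BJ)/def2-SVP in the gas phase, came out 4.8 kcal/mol too large.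

Now I go to the transition states, one at a time. On each path the reacting atoms form a ring of five atoms. I need one measure for the bonds. By bond order is meant the Wiberg bond order in the IAO basis, at B3LYP-D3(BJ)/def2-SVP.

I start with the substituted carbon at carbon path. C7-C2 stands at 26% of its change in bond order at the transition state of the substituted carbon at carbon path, and O3-C6 stands at 33% of its change in bond order. This saddle point has a synchronicity of 0.89 at the transition state of the substituted carbon at carbon path.

Now I turn to the substituted carbon at oxygen path, with its own pair of bonds. C7-C6 stands at 31% of its change in bond order at the transition state of the substituted carbon at oxygen path, and O3-C2 stands at 29% of its change in bond order. Here the saddle point shows a synchronicity of 0.97 at the transition state of the substituted carbon at oxygen path.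

I have both paths in front of me, and I commit to the comparison. The substituted carbon at carbon path is favoured over the substituted carbon at oxygen path, of the paths computed. In numbers, the barrier in electronic energy above the separated molecules at ωB97M-V/def2-TZVP//B3LYP-D3(BJ)/def2-SVP in the gas phase of the substituted carbon at carbon path lies 1.8 kcal/mol below that of the substituted carbon at oxygen path.

What sets the two saddle points apart? I take one question at a time. How far have the two forming bonds come on average? The mean share of their change in bond order that the two forming bonds have made at the transition state of the substituted carbon at oxygen path, 30%, and that at the transition state of the substituted carbon at carbon path, 29%, are about the same. And the synchronicity? The synchronicity at the transition state of the substituted carbon at oxygen path, 0.97, is larger than that at the transition state of the substituted carbon at carbon path, 0.89. Where do the saddle points stand on their paths? The transition state is early in both paths.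

I move on to the two products, the rings I drew at the start. The reaction energy in electronic energy between the separate, relaxed molecules of the two sides at ωB97M-V/def2-TZVP//B3LYP-D3(BJ)/def2-SVP in the gas phase on the substituted carbon at oxygen path, -52.8 kcal/mol, and that on the substituted carbon at carbon path, -53.7 kcal/mol, are about the same.

One more pair of barriers remains. The barrier in electronic energy above the separated molecules at B3LYP-D3(BJ)/def2-SVP in the gas phase on the substituted carbon at carbon path, 8.6 kcal/mol, is lower than that on the substituted carbon at oxygen path, 12.4 kcal/mol.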